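`[CH:9]#[N+:2][O-:5].CC(C)(C)C(=O)[CH:4]=[CH2:7]`

What does putting a bromine in place of the hydrogen on C9 do to this ring closure?

Begin with the ring of five reacting atoms, where the bonds change: C9, N2 and O5 come from one molecule, C4 and C7 from the other. The hydrogen member joins `[CH:9]#[N+:2][O-:5]` to `[CH2:7]=[CH:4]C(=O)C(C)(C)C`, and the bromo member joins `[O-:5][N+:2]#[C:9]Br` to the same ketone. Follow the drawn structures round the ring. C9 carries the varied group and is triple-bonded to N2, N2 is bonded to O5, which bears the negative formal charge, and C4 is double-bonded to C7. Two bonds form, C9-C4 and O5-C7. C4-C7 drops to a single bond, and C9-N2 drops to a double bond. The products are `CC(C)(C)C(=O)[C@@H]1C=NOC1` and `CC(C)(C)C(=O)[C@@H]1CON=C1Br`.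

The one change sits directly on a reacting atom: C9 gains a bond in the step, and the hydrogen or bromine stays attached to it. That leaves three things open. Does the barrier move, and in which direction? Does the new bond at C9 look different in the two transition states, and does O5-C7 as well? And where does each step end?

Now to the energies. Unless something else is named, an energy here is an electronic energy at ωB97M-V/def2-TZVP on geometries from B3LYP-D3(BJ)/def2-SVP in the gas phase, and a barrier is counted from the separated molecules. In the calculation, going from the hydrogen member to the bromo member lowers the barrier in electronic energy above the separated molecules at ωB97M-V/def2-TZVP//B3LYP-D3(BJ)/def2-SVP in the gas phase by 3.2 kcal/mol, from 12.8 kcal/mol to 9.6 kcal/mol. For comparison, the barrier in electronic energy above the separated molecules at B3LYP-D3(BJ)/def2-SVP in the gas phase for the bromo member, 4.6 kcal/mol, is lower than that for the hydrogen member, 8.8 kcal/mol.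

Next, look at each transition state in turn. The bond orders are of Wiberg's kind, in the IAO basis, at B3LYP-D3(BJ)/def2-SVP. The bond to take up now is C9-C4, the new bond on the atom that carries the varied group. In the optimised structures, C9-C4 at the transition state of the hydrogen member, 2.25 Å, is shorter than that bond at the transition state of the bromo member, 2.33 Å. The next bond is O5-C7, the new bond whose oxygen stands two bonds from C9. How long is it, and how far has each new bond come in the two members? The two members are about the same in the O5-C7 distance, the share of its change in bond order that C9-C4 has made and the share of its change in bond order that O5-C7 has made, all at the transition state. Inside each member, which new bond has come further? At the transition state of the hydrogen member, C9-C4 and O5-C7 are about equally far along, and at the transition state of the bromo member, O5-C7 and C9-C4 are about equally far along. On the path from reactants to products, the transition state is early in both members.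

Now the end of the step, where C9 is double-bonded to N2 in each five-membered product ring. At that end, the reaction energy in electronic energy between the separate, relaxed molecules of the two sides at ωB97M-V/def2-TZVP//B3LYP-D3(BJ)/def2-SVP in the gas phase for the bromo member, -54.9 kcal/mol, is lower than that for the hydrogen member, -46.0 kcal/mol.

Does the C9-C4 distance at the transition state go along with the barrier in this pair?

In this pair the lower barrier in electronic energy above the separated molecules at ωB97M-V/def2-TZVP//B3LYP-D3(BJ)/def2-SVP in the gas phase goes with the longer C9-C4 distance at the transition state.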